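Look with me at what sits on the reacting atoms in this reaction: `COC(=O)[N-:3][N+:2](C)=[CH2:1].Fc1ccc([C:4]#[CH:6])cc1>>COC(=O)[N:3]1[N:2](C)[CH2:1][C:4](c2ccc(F)cc2)=[CH:6]1`. As drawn, from left to right, this step is a 1,3-dipolar cycloaddition of an azomethine imine to an alkyne.

Take the left side, `COC(=O)[N-:3][N+:2](C)=[CH2:1]`. What do you find there? You find a chain of three atoms: C1, N2 and N3. C1 is a methylene end, double-bonded to N2. N2 bears a methyl group and a formal positive charge, and a single bond joins it to N3. N3 bears a formal negative charge and a methoxycarbonyl group, a carbonyl carbon with a methoxy group on it.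

Now the partner, `Fc1ccc([C:4]#[CH:6])cc1`. This is a terminal alkyne: C6 bears a hydrogen, and C4 bears a phenyl ring with a fluorine para to the alkyne.

And the right side? You have one neutral molecule, `COC(=O)[N:3]1[N:2](C)[CH2:1][C:4](c2ccc(F)cc2)=[CH:6]1`. Its ring has five members, two nitrogens and three carbons.

Which bonds are new? Two bonds form. C1-C4 joins the methylene end to the alkyne carbon that bears the aryl group, and N3-C6 joins the nitrogen that bears the methoxycarbonyl group to the alkyne carbon that bears the hydrogen. Which bonds are gone? No pair of atoms comes apart, but C1-N2 drops to a single bond, and C4-C6 drops to a double bond. The formal charges on N2 and N3 are gone, and each of these two nitrogens now has three single bonds. The aryl group now stands on an alkene carbon, C4, and the hydrogen on the other, C6.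

Electronic energies in the gas phase are used throughout; by reaction energy is meant the difference between the separate, relaxed molecules of the two sides; both levels are run on one set of geometries, from B3LYP-D3(BJ)/def2-SVP. The reaction energy of this step is -61.9 kcal/mol at B3LYP/def2-SVP, -69.4 kcal/mol at B3LYP-D3(BJ)/def2-SVP: a shift of -7.5 kcal/mol. Among the 137 steps counted for this class, the shift has a median of -7.9 kcal/mol, eight of ten from -9.4 kcal/mol to -6.8 kcal/mol; among those counted, this step lies inside that span. As to a further step of the class, take 7.9 kcal/mol off the value at B3LYP/def2-SVP, and the result estimates its reaction energy at B3LYP-D3(BJ)/def2-SVP, with a margin of 1.5 kcal/mol, as far as that span reaches from the median; that margin is on the change of level alone. On this step: -61.9 kcal/mol less 7.9 kcal/mol gives -69.8 kcal/mol, against -69.4 kcal/mol at B3LYP-D3(BJ)/def2-SVP, 0.4 kcal/mol away, inside the margin.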